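Which bonds have to be made and broken in `CC(=O)[N:5]=[S@@:1](c1c(F)c(F)c(F)c(F)c1F)[CH2:3][C:7](C)=[CH2:4]>>CC(=O)[N:5]([CH2:4][C:7](C)=[CH2:3])[S:1]c1c(F)c(F)c(F)c(F)c1F`, and what does each side of this step look like?

C4-N5 has to form and C3-S1 has to break. The step drawn here, read from left to right, is a [2,3] rearrangement of an allyl sulfilimine to an N-allyl sulfenamide.

Start with the left-hand molecule, where sulfur S1 is the centre. Three groups are drawn on it: nitrogen N5 through a double bond, a pentafluorophenyl ring with five fluorine atoms on its carbons, and the methylene carbon C3 through a single bond. The structure carries a stereo mark at S1. N5 has one further partner, the carbonyl carbon of an acetyl group. C3 is bonded to C7, which bears a methyl group and is joined by a double bond to C4, a methylene end. On this side, C4 has no bond to nitrogen or to sulfur.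

Now the right-hand molecule, where nitrogen N5 is the centre. It has three single bonds: to the carbonyl carbon of the acetyl group, to S1 and to C4. S1 has two partners, N5 and the pentafluorophenyl ring, and carries no stereo mark. C4 is a methylene carbon between N5 and C7. C3 is the methylene end on this side, and C7 is its only partner.

Within the three-carbon unit, C4-C7 drops to a single bond, and C7-C3 rises to a double bond. The link between sulfur and nitrogen is drawn double on the left and single on the right.

Reaction energies are differences between the reactant and the product, each at its lowest located minimum; electronic energies in the gas phase are used throughout; the two levels differ in how the energy is computed, not in the structures: the geometries are those of B3LYP-D3(BJ)/def2-SVP. The reaction energy of this step is -29.7 kcal/mol at M06-2X/def2-TZVP, -27.6 kcal/mol at ωB97M-V/def2-TZVP; that is a shift of +2.1 kcal/mol. In this class, with 70 steps counted, the same change of level shifts the reaction energy by +1.2 kcal/mol in the median, by +0.4 kcal/mol to +1.8 kcal/mol in eight of ten; this step, one of those counted, lies over that span. For a further step in this class, the reaction energy at ωB97M-V/def2-TZVP is estimated as the one at M06-2X/def2-TZVP plus 1.2 kcal/mol, allowing 0.8 kcal/mol, that span's farthest reach from its median; such a margin covers the move from one level to the other and says nothing of the error left at the second; 0.8 kcal/mol of margin on a median of 1.2 kcal/mol is more than half: what carries to a further step is the direction of the shift more than its size. For this step the rule yields -29.7 kcal/mol plus 1.2 kcal/mol, that is -28.5 kcal/mol; the calculation at ωB97M-V/def2-TZVP has -27.6 kcal/mol, a gap of 0.9 kcal/mol, outside the margin; the rule aside, 2.1 kcal/mol separates the value at M06-2X/def2-TZVP from the value at ωB97M-V/def2-TZVP.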